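Read the groups at the reacting atoms off the drawing: `COC[NH2+:5][BH3-:1].C[N:3]=[CH2:7]>>COC[NH:5][BH2:1].C[NH:3][CH3:7]`.

As drawn, from left to right, this step is a transfer of two hydrogens from an amine borane to an imine.

In the amine borane `[BH3-:1][NH2+:5]COC`, N5 carries a methoxymethyl group, two hydrogens, among them H5, and the boron B1; N5 bears the formal plus charge. B1 bears the formal minus charge and three hydrogens, among them H1. The imine `[CH2:7]=[N:3]C` has a methyl group on N3, and its other end, C7, is a methylene carbon double-bonded to N3. H5 passes from N5 to N3: the H5-N5 bond breaks and the H5-N3 bond forms. H1 passes from B1 to C7: the B1-H1 bond breaks and the H1-C7 bond forms. C7-N3 drops to a single bond, which gives dimethylamine `CNC`. The other product, `[BH2:1][NH:5]COC`, has no formal charges, with one hydrogen on N5 and two on B1.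

Each barrier stands above the separated molecules; the barriers told here are electronic energies, all at B3LYP-D3(BJ)/def2-SVP; a solvent model enters by single points alone, on the geometries optimised in the gas phase. The barrier of this step is 5.4 kcal/mol in the gas phase, 12.9 kcal/mol in a conductor-like polarizable continuum model of acetonitrile; the shift with the change of medium is +7.5 kcal/mol. Among the steps counted for the class, 117 in all, the same change of medium shifts the barrier by +9.4 kcal/mol in the median, and by +6.9 kcal/mol to +11.1 kcal/mol in eight of ten; this step is one of the counted; it lies within that span. Where a further step of this class comes in, the barrier in the gas phase plus 9.4 kcal/mol serves as the estimate of the one in the conductor-like model of acetonitrile; that estimate has a margin of 2.5 kcal/mol, the farthest that the span runs from its median; no error of a continuum model is in that margin, only the spread of the shift. This step's barrier by the rule is 5.4 kcal/mol plus 9.4 kcal/mol, which is 14.8 kcal/mol; computed in the conductor-like model of acetonitrile, the barrier is 12.9 kcal/mol; the gap, 1.9 kcal/mol, lies inside the margin; the barrier in the gas phase, left as it is, lies 7.5 kcal/mol from the value computed in the conductor-like model of acetonitrile. B3LYP-D3(BJ)/def2-SVP puts this step's gas-phase barrier too low: on the same geometries ωB97M-V/def2-TZVP gives 13.9 kcal/mol.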